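Notes on the groups at the reacting atoms, as drawn in `FC(F)(F)/[N:4]=[CH:6]/[O:7][c:2]1ccccc1>>FC(F)(F)[N:4]([CH:6]=[O:7])[c:2]1ccccc1`. N4 carries a trifluoromethyl group on one side and is double-bonded to C6 on the other; it has no hydrogen. C6 carries a single hydrogen and O7, with no carbon substituent at all. O7 is the link between C6 and C2. C2 is one carbon of a phenyl ring, and that ring has no substituent: both ring neighbours of C2 carry plain hydrogens, as do the three carbons beyond them. The three fluorines are all on the carbon bound to N4. The reactant is one open-chain molecule with the phenyl ring at its oxygen end, and the whole change happens inside this molecule, with no partner. The phenyl ring moves from oxygen to nitrogen: C2-N4 forms and C2-O7 breaks. In the chain between them, C6-N4 drops to a single bond and O7-C6 rises to a double bond. The product is a formamide: N4 now carries three carbons, and O7 is a carbonyl oxygen bound to C6 alone.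

A card (a summary in numbers, counted over reactions of one class) of this reaction's class rests on 54 reactions that we have computed ourselves; each is, as drawn, a Chapman rearrangement; all of them start from an imidate with an aromatic ring on its oxygen and a carbon group on its nitrogen. All energies here are electronic, at ωB97M-V/def2-TZVP//B3LYP-D3(BJ)/def2-SVP in the gas phase, and a barrier is measured from the minimum at the reactant end of the path. Eight of ten barriers of the card lie between 39.5 kcal/mol and 46.8 kcal/mol; the median is 44.4 kcal/mol. As an estimate for a member left out, the median of the others has a mean absolute error of 2.8 kcal/mol; for 39% of the members it lies within two kcal/mol. Made without this reaction, the estimate is 44.3 kcal/mol. This reaction's own calculation finds a barrier of 50.0 kcal/mol. Against the card's middle eight tenths this barrier lies over the span's upper end. The estimate stands 5.7 kcal/mol too low, which is larger than the 2.8 kcal/mol that the card errs by on the mean. At the saddle point, in eight of ten of the card's reactions C2-N4 measures between 1.80 Å and 1.93 Å; the card's estimate is 1.89 Å, the calculated length 1.94 Å; in eight of ten of the card's reactions C2-O7 measures between 1.68 Å and 1.82 Å; the card's estimate is 1.77 Å, the calculated length 1.88 Å.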